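The reactant `C#[C:8][CH2:5][C@:2]1(C)C[NH:6]1` is a three-membered ring of one nitrogen and two carbon atoms. N6 carries a hydrogen. C2 is a ring carbon with four carbon or nitrogen neighbours: N6, the ring methylene group, a methyl group and the methylene carbon C5. C5 in turn is joined to C8, the inner carbon of a terminal alkyne. In the product `C#[C:8][NH:6]C[C:2](C)=[CH2:5]` the ring is gone, C8 sits on N6, and C5 is the end of an alkene.

Which bonds must change? C8-N6 forms. C5-C8 breaks and C2-N6 breaks. C2-C5 rises to a double bond. The reacting atoms C8, C5, C2 and N6 make a ring of four atoms at the transition state.

What would one expect from the structures alone? The forecaster reasoned that the alkyne carbon could not easily reach the nitrogen while still tied to its methylene carbon. It reasoned that the ring bond at the methyl-bearing carbon would stretch at the start, that the bond to the alkyne would then be cleaved, and that the new bond to nitrogen would close only afterwards. The transition state was expected to be late, after both cleavages had progressed. The forecaster thought that ring opening and migration would be distinguishable phases, so the path should run in two stages. The barrier was expected to be high, since in the forecaster's view a carbon-carbon bond to an alkyne would be given up with help only from the opening of the ring.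

Two conventions are needed to follow the path. For the energies, unless something else is named, an energy here is an electronic energy at B3LYP-D3(BJ)/def2-SVP in the gas phase, and a barrier is counted from the minimum at the reactant end of the path. For the bonds, charges are IAO charges and bond orders are Wiberg bond orders in the IAO basis.

Where does the transition state lie, and how do the three bonds of the four-atom ring stand there? In the calculation, at 40% of the stretch of the path in which the bonds change the electronic energy at B3LYP-D3(BJ)/def2-SVP in the gas phase is 63.7 kcal/mol above the minimum at the reactant end of the path, with C8-N6 at 1.48 Å (bond order 0.89), C5-C8 at 1.55 Å (0.92), C2-N6 at 1.82 Å (0.55). On its position, the blind forecast that the transition state would be late does not hold: judged by how far the bond changes have come, the transition state is central.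

Do the bonds change one by one? The pair to look at is the bond to nitrogen that is made and the bond to the alkyne that is given up. Turning to the sequence: the forecast that C5-C8 would change before C8-N6 along the path does not hold: along the path C5-C8 lags behind C8-N6. The ring bond comes in between: along the path C2-N6 lags behind C8-N6, and along the path C2-N6 changes before C5-C8.

What is left to look at near the product end? The thing to check is the distance from the alkyne carbon to its old and its new neighbour, and from the nitrogen to the carbon it has left. The optimised path shows that at 99% of the stretch of the path in which the bonds change the electronic energy at B3LYP-D3(BJ)/def2-SVP in the gas phase is 23.9 kcal/mol above the minimum at the reactant end of the path, with C8-N6 at 1.36 Å (bond order 1.16), C5-C8 at 2.22 Å (0.14), C2-N6 at 2.27 Å (0.02).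

Does the path divide into separate parts? The blind forecast that the path would run in two stages does not hold: the path has a single stage.

How high is the climb? The top of the path corresponds to a barrier in electronic energy above the minimum at the reactant end of the path at B3LYP-D3(BJ)/def2-SVP in the gas phase that comes to 63.7 kcal/mol. A single-point energy on the same geometries yields a barrier in electronic energy above the minimum at the reactant end of the path at ωB97M-V/def2-TZVP//B3LYP-D3(BJ)/def2-SVP in the gas phase that comes to 69.1 kcal/mol. As to the height, the blind forecast of 52.0 kcal/mol for the barrier in electronic energy above the minimum at the reactant end of the path at B3LYP-D3(BJ)/def2-SVP in the gas phase lies 11.7 kcal/mol under the calculated value.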